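What can be read off `O(c1c(c(N(C[CH:1]=[CH2:3])C(=O)OCC)[c:8]cc1C)C)[C@@H](C)C1NCCN=1>>c1(c(c(c[c:8]2[C@H:1](CN(C(=O)OCC)c21)[CH2:3])C)O[C@H](C1NCCN=1)C)C` as drawn? C8 is a carbon of the benzene ring and carries the unpaired electron; one of its ring neighbours bears the nitrogen, the other a hydrogen. The remaining ring positions carry two methyl groups and an ether oxygen. The nitrogen holds the ethoxycarbonyl group and the allyl group, whose methylene joins it to C1. C1 bears one hydrogen and is doubly bonded to C3, the terminal carbon.

In kind, the step is a five-membered ring closure by an aryl radical onto an allyl group.

In the drawing, C1-C8 forms and C3-C1 becomes single, which places the unpaired electron on C3. No bond breaks. But a drawing holds no distances, and a sceptic wants them. How close are C1 and C8 in the transition state? Has C3-C1 stretched much there? Each length needs its own picture. The reactant has C3-C1 at 1.32 Å at the start of the path. For the saddle point, the calculation places C1-C8 at 2.29 Å at the saddle point, beside C3-C1 measuring 1.35 Å in the transition structure. Then comes C1-C8 at 1.52 Å at the product end, with C3-C1 measuring 1.48 Å at the path's product end.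

Lengths give no height. How high is the barrier to this closure? Barriers start from the path's first minimum, in gas-phase electronic energy. The neural network potential OrbMol v2 yielded both geometries and energies. The computation yields a 3.5 kcal/mol barrier. And where does the step end? For the whole step there is a reaction energy of -33.5 kcal/mol from start to end of the path. The path was followed from one starting conformer. The potential approximates ωB97M-V/def2-TZVPD.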